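As drawn, `CC(=O)OC[C:9](=[CH:2]/[CH:7]=[CH2:3])/[CH:11]=[CH:10]\[CH3:4]>>CC(=O)OC[C:9](/[CH:2]=[CH:7]\[CH3:3])=[CH:11]/[CH:10]=[CH2:4]` places a methyl carbon, C4, at one end of its reacting chain and a methylene end, C3, at the other. Between them lie C10, C11, C9, C2 and C7, in that order. Each of these bears one hydrogen except C9, which carries the acetoxymethyl group, the one substituent on the chain. As drawn, from left to right, this step is a [1,7]-sigmatropic hydrogen shift. The reactant is a conjugated triene: three carbon-carbon double bonds, C3-C7, C9-C2 and C11-C10, alternate with the single bonds C2-C7 and C9-C11 along six carbons. Across the C9-C2 double bond, C7 and C11 are drawn cis; across the C11-C10 double bond, C9 and C4 are drawn cis. H4 is one of the three hydrogens on C4. H4-C4 breaks and H4-C3 forms, so H4 passes from one end of the chain to the other. C4-C10, C11-C9 and C2-C7 each rise to a double bond, and C10-C11, C9-C2 and C7-C3 each drop to a single bond. The product has C3 as a methyl carbon bearing the former H4 and C4 as a methylene end. Across its new C11-C9 double bond, C2 and C10 are drawn cis; across its new C2-C7 double bond, C9 and C3 are drawn cis. The acetoxymethyl group stays on C9. Written without labels, both sides are the same structure, `C=C/C=C(\C=C/C)COC(C)=O`, and the labels alone tell them apart. The geometries come from B3LYP-D3(BJ)/def2-SVP; the barriers, electronic energies in the gas phase, count from the reactant at its lowest located minimum. From B3LYP/def2-SVP to B3LYP-D3(BJ)/def2-SVP this step's barrier goes from 21.5 kcal/mol to 20.1 kcal/mol: by -1.4 kcal/mol. Of its class 210 steps are computed alike: for them that move has a median of -2.5 kcal/mol, and eight of ten lie between -4.8 kcal/mol and -1.0 kcal/mol: this step lies inside that span. Add the class's median to a barrier at B3LYP/def2-SVP: in eight of ten or more of these steps the sum lay within 2.3 kcal/mol of the barrier at B3LYP-D3(BJ)/def2-SVP; on a next step of the class allow for as much. This step's own sum, 19.0 kcal/mol, misses its barrier at B3LYP-D3(BJ)/def2-SVP by 1.1 kcal/mol: within the allowance; without the median added the miss is 1.4 kcal/mol; this step is one of the 210 steps counted. On the same geometries the more reliable ωB97M-V/def2-TZVP gives this step a barrier of 27.4 kcal/mol.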